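Start with the groups on and next to the reacting atoms, as the drawing has them: `CC(=O)[N:7]=[S@:1](c1ccncc1)[CH2:9][C:6](C)=[CH2:3]>>CC(=O)[N:7]([CH2:3][C:6](C)=[CH2:9])[S:1]c1ccncc1`. The step drawn here, read from left to right, is a [2,3] rearrangement of an allyl sulfilimine to an N-allyl sulfenamide.

On the left stands the sulfilimine. Its sulfur, S1, has three partners: a pyridine ring, bound through the ring carbon across from the ring nitrogen; the methylene carbon C9; and the nitrogen N7. The sulfur is drawn as a stereocentre, with one handedness given. N7 bears an acetyl group, whose carbonyl carbon sits directly on it, and it has no hydrogen. C9 is bonded to C6, the middle carbon of a three-carbon chain. C6 bears a methyl group, and its other chain partner is C3, a methylene end with two hydrogens and no link to any heteroatom on this side. Neither molecule is drawn with a formal charge, and every atom on the left is found again on the right.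

On the right stands the sulfenamide. Here N7 carries three groups: the acetyl group, the sulfur and the chain. The sulfur has two partners, N7 and the pyridine ring, and it carries no stereo mark. C9 is now the methylene end of the chain, with two hydrogens and no link to sulfur or nitrogen.

The new bond is C3-N7, and C9-S1 is lost. C3-C6 drops to a single bond, and C6-C9 rises to a double bond. The sulfur-nitrogen link, double on the left, is single on the right.

One set of geometries, optimised at B3LYP-D3(BJ)/def2-SVP, serves both levels; all energies are electronic energies in the gas phase; a reaction energy is the difference between the reactant and the product, each at its lowest located minimum. At B3LYP-D3(BJ)/def2-SVP this step's reaction energy is -31.8 kcal/mol; at B3LYP-D3(BJ)/def2-TZVP it is -23.5 kcal/mol: a shift of +8.3 kcal/mol. Within the class, over 70 counted steps, shifts run from +7.9 kcal/mol to +9.6 kcal/mol in eight cases of ten, with a median of +8.7 kcal/mol; among those counted, this step lies inside that span. For a further step in this class, its reaction energy at B3LYP-D3(BJ)/def2-SVP plus 8.7 kcal/mol stands for the one at B3LYP-D3(BJ)/def2-TZVP, give or take 0.9 kcal/mol, as far as that span reaches from the median; the margin tells how well the one level can stand in for the other in this class, not how accurate either is. This step by the rule: -31.8 kcal/mol plus 8.7 kcal/mol comes to -23.1 kcal/mol, where B3LYP-D3(BJ)/def2-TZVP gives -23.5 kcal/mol, a gap of 0.4 kcal/mol, inside the margin; the rule aside, 8.3 kcal/mol separates the value at B3LYP-D3(BJ)/def2-SVP from the value at B3LYP-D3(BJ)/def2-TZVP.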